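Which groups sit on the reacting atoms can be read off the step as drawn: `C[C:4](C)([OH:2])[C:5](C)(C)[C:1](=O)O>>C[C:4](C)=[C:5](C)C.O=[C:1](O)[OH:2]`. The class of this step gathers steps that start from one molecule, drawn from two public data sets and recomputed alike, in each of which, as here, a carbon-oxygen bond forms, a carbon-carbon bond breaks, a carbon-oxygen bond breaks and a carbon-carbon single bond becomes a double bond. For the class it counts which bonds change and which of them share an atom, nothing else in the molecule; no member has more than 10 non-hydrogen atoms.

What is the one molecule at the start? It is a hydroxy carboxylic acid on a chain of four carbons. C4 bears a hydroxyl group, whose oxygen is O2, and two methyl groups. C5, bonded to C4, bears two methyl groups and the carboxyl group, whose carbon is C1. C1 in turn bears a doubly bonded oxygen and a hydroxyl group of its own. Neither C4 nor C5 carries a hydrogen, and no atom in the drawing carries a formal charge.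

Which bonds change? There are four, all among the atoms C1, O2, C4 and C5. C1-O2 forms, a new bond from the hydroxyl oxygen on C4 to the carboxyl carbon on C5. C5-C1 breaks. C4-O2 breaks, and O2 takes its hydrogen along to C1. C4-C5 rises to a double bond.

What shape do the reacting atoms take at the saddle point? C1, O2, C4 and C5 form a ring of four atoms there, and each of the four changing bonds is one side of that ring.

What is new in the products? Two molecules come out of the one. The alkene `C[C:4](C)=[C:5](C)C` has its new double bond between C4 and C5, each now bearing two methyl groups. Carbonic acid, `O=[C:1](O)[OH:2]`, has C1 now bearing three oxygens, O2 among them.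

Gas phase, electronic energies, barriers from the minimum at the reactant end of the path; the geometries come from B3LYP-D3(BJ)/def2-SVP. This step's barrier is 62.4 kcal/mol at B3LYP-D3(BJ)/def2-SVP and 64.9 kcal/mol at ωB97M-V/def2-TZVP: it moves by +2.5 kcal/mol. Of its class 343 steps are computed alike: for them that move has a median of +3.6 kcal/mol, and eight of ten lie between +0.9 kcal/mol and +6.6 kcal/mol: this step lies inside that span. What carries over to a next step computed alike is the barrier at B3LYP-D3(BJ)/def2-SVP plus the class's median, with an allowance of 3.0 kcal/mol, as an estimate of the barrier at ωB97M-V/def2-TZVP: the sum lay that near in eight of ten or more of the steps counted. Left as it stands, this step's 62.4 kcal/mol at B3LYP-D3(BJ)/def2-SVP lies 2.5 kcal/mol from its barrier at ωB97M-V/def2-TZVP; the class's median added gives a sum of 66.0 kcal/mol, 1.1 kcal/mol away: within the allowance. This step belongs to the 343 steps counted.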